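We begin with what stays the same on both sides of the step: every bond in the drawing is there before and after, each ring keeps its atoms, and the last picture is drawn as the first was. On the board we put case A, `n1[c:3]([n:8](-[c:7]2[c:2](ccc([cH:11]2)Cl)[OH:9])[c:5](n1)-[c:6]1ccc(C(F)(F)F)c[cH:10]1)[OH:1]`, and case B, `[OH:19][c:12]1cc(O)c[c:18]([c:13]1-[c:14]1[c:16](cn[nH:15]1)-[c:17]1ccc(OC)cc1)O`. The step, each time, is a turn around the bond between two aromatic rings, through the flat form. Both molecules hang a six-membered benzene ring on a five-membered ring that holds nitrogen, and each five-membered ring carries a further aryl ring on an atom beside the axis. In case A the axis leaves from N8, in a ring of three nitrogens and two carbons; in case B it leaves from C14, a carbon in a ring of two nitrogens and three carbons. Both geometries and energies are those of a neural network potential named OrbMol v2. We now read the neighbours of each axis, atom by atom. Of the four atoms beside the axis of case A, C3 bears a hydroxy group, C5 bears an aryl ring, C2 bears a hydroxy group and C11 bears a hydrogen. Around C14-C13 of case B, C16 bears an aryl ring, N15 bears a hydrogen, C18 bears a hydroxy group and C12 bears a hydroxy group. Each axis has an aryl ring on its five-membered side and a hydroxy group on its six-membered side; case B has hydroxy groups on both flanks of the six-membered ring, and case A on one. Away from the axis, case A has a chlorine on the carbon next to C11 and a trifluoromethyl group on its aryl ring, while case B has a third hydroxy group opposite C13 and a methoxy group on its aryl ring. The molecules differ in more than the groups next to the axis.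

We walk case A through the step first, watching the two edges where the rings pass. At the saddle point C3 of case A faces C11 and C5 faces C2. The twist about N8-C7 of case A reads 0° at the saddle, against about 65° at the start and about 65° at the end. The torsion C3-N8-C7-C2 of case A is 180° in the transition structure. On the edge where C3 of case A faces C11, the closest contact at the saddle point is O1···H11 at 1.94 Å; on the edge where C5 of case A faces C2, the closest contact at the transition state is C6···O9 at 2.56 Å. We turn from the edges to the hinge itself. At the saddle point N8-C7 of case A comes to 1.45 Å; it is 1.42 Å at the start and 1.42 Å at the end. The angle N8-C7-C2 of case A reads 124° at the saddle, against 119° at the start and 119° at the end. A turn about C5-C6 of case A comes with the motion. That bond joins the five-membered ring to the aryl ring with the trifluoromethyl group. Now the energies come onto the board. The zero is the starting minimum, in gas-phase electronic energy. We write down a saddle point 18.4 kcal/mol above the start for case A. One starting conformer of each molecule was followed. End minus start of case A comes to 0.0 kcal/mol, and the two count as level. The potential was trained to match ωB97M-V with def2-TZVPD.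

Case B goes up next, and we run the same walk. In the flat form of case B C16 lines up with C12, and N15 with C18. At the start the angle between the two ring planes of case B is about 55°, at the transition state 0°, at the end about 55°. On the edge where C16 of case B faces C12, the closest contact at the saddle point is C17···H19 at 1.88 Å. Here C17 is the first carbon of the aryl ring, and H19 sits on the hydroxy group at C12. The group joined through C17-C16 of case B turns as well. That group is the aryl ring with the methoxy group. Beside the first entry we write an 8.0 kcal/mol barrier for case B. End minus start of case B is 0.1 kcal/mol, too little to call one the lower. A single saddle point was computed for each molecule, and more may exist. Which of the two passages, then, costs the taller barrier? Case A has the higher barrier, 10.4 kcal/mol above that of case B.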